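Student: The same nitrile oxide and the same bromoalkyne can close to a ring in two orientations; which orientation has which barrier, and what do the two transition states look like?

Tutor: Let us begin with what is drawn. The dipole is `Fc1ccc([C:5]#[N+:2][O-:3])cc1`. Its reacting ends are C5 and O3, with N2 between them. C5 carries the fluorophenyl ring, O3 carries a formal negative charge and no substituent, and N2 carries the formal positive charge. The partner is `C[C:6]#[C:7]Br`, an alkyne whose C6 bears a methyl group and whose C7 bears the bromine atom.

Now the fork. On the path called bromo-bearing carbon at oxygen, C5-C6 forms and O3-C7 forms, which gives `C[c:6]1[c:5](-c2ccc(F)cc2)[n:2][o:3][c:7]1Br`. On the path called bromo-bearing carbon at carbon, C5-C7 forms and O3-C6 forms, which gives `C[c:6]1[o:3][n:2][c:5](-c2ccc(F)cc2)[c:7]1Br`. In either case the reacting atoms make a ring of five atoms at the transition state. The two paths differ only in which alkyne carbon meets which end of the dipole.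

What would one say from the structures alone? The forecaster reasoned that C5 should be the electrophilic end of the dipole and that O3 should be the nucleophilic end. It reasoned that bromine would donate weakly through its lone pairs while pulling electrons inductively, so that C6 should be the nucleophilic alkyne carbon and C7 the electrophilic one. Pairing C6 with C5 and O3 with C7 should then be the complementary match. The forecaster thought that the methyl group would find room beside the aryl-bearing C5, and that the bromine would meet no substituent next to O3. The forecaster expected that the bromo-bearing carbon at oxygen path would have the lower barrier. It judged that the alkyne would be only weakly polarized, so that the gap between the paths should stay small.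

Before any energy, the convention: barriers are counted from the separated molecules; unless something else is named they are given in electronic energy, in the gas phase, at ωB97M-V/def2-TZVP//B3LYP-D3(BJ)/def2-SVP. On the question of direction, the blind forecast that the bromo-bearing carbon at oxygen path would have the lower barrier does not hold: the barrier in electronic energy above the separated molecules at ωB97M-V/def2-TZVP//B3LYP-D3(BJ)/def2-SVP in the gas phase on the bromo-bearing carbon at carbon path, 15.2 kcal/mol, is lower than that on the bromo-bearing carbon at oxygen path, 17.6 kcal/mol. For the size of the difference, the blind forecast of 2.5 kcal/mol for the gap by which the bromo-bearing carbon at oxygen path would lie below the other, both barriers taken in electronic energy above the separated molecules at ωB97M-V/def2-TZVP//B3LYP-D3(BJ)/def2-SVP in the gas phase, came out 4.9 kcal/mol too large.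

Let us follow each path to its saddle point. One definition is needed: by bond order is meant the Wiberg bond order in the IAO basis, at B3LYP-D3(BJ)/def2-SVP. The optimised structure shows 2.27 Å for C5-C6 and 2.29 Å for O3-C7 at the transition state of the bromo-bearing carbon at oxygen path, and at the transition state of the bromo-bearing carbon at oxygen path, C5-C6 and O3-C7 are about equally far along. Turning to the other orientation, the forming bonds stand at 2.28 Å for C5-C7 and 2.31 Å for O3-C6 at the transition state of the bromo-bearing carbon at carbon path, and C5-C7 and O3-C6 are about equally far along at the transition state of the bromo-bearing carbon at carbon path. As to the position along the reaction, the transition state is early in both paths. Setting the two saddle points side by side, the two paths are about the same in the mean share of their change in bond order that the two forming bonds have made and the synchronicity, all at the transition state.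

What about the products? In the calculation, the reaction energy in electronic energy between the separate, relaxed molecules of the two sides at ωB97M-V/def2-TZVP//B3LYP-D3(BJ)/def2-SVP in the gas phase on the bromo-bearing carbon at oxygen path, -85.1 kcal/mol, is higher than that on the bromo-bearing carbon at carbon path, -87.7 kcal/mol.

The geometries were optimised with a different functional and basis, and that gives a second look at the barriers: the barrier in electronic energy above the separated molecules at B3LYP-D3(BJ)/def2-SVP in the gas phase on the bromo-bearing carbon at oxygen path, 14.2 kcal/mol, is higher than that on the bromo-bearing carbon at carbon path, 11.5 kcal/mol.

That leaves the verdict from the common zero. Computed for both orientations, the barrier in electronic energy above the separated molecules at ωB97M-V/def2-TZVP//B3LYP-D3(BJ)/def2-SVP in the gas phase of the bromo-bearing carbon at carbon path lies 2.4 kcal/mol below that of the bromo-bearing carbon at oxygen path, and the bromo-bearing carbon at carbon path is favoured over the bromo-bearing carbon at oxygen path, of the paths computed.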